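In `N[C:9](O)(O)[C:1](O)(O)[OH:7]>>O[C:1](O)=[O:7].N[CH:9](O)O` the bonds to make and break are these: C9-H7 forms, O7-H7 breaks, C1-C9 breaks, and C1-O7 rises to a double bond. Steps of two public data sets, computed anew, with the same pattern of forming, breaking and order-changing bonds between the same elements make up its class.

Start with the one reactant, `N[C:9](O)(O)[C:1](O)(O)[OH:7]`, and keep its skeleton straight. It is a chain of two carbons, C1 and C9, joined by a single bond, and neither carbon carries a hydrogen as drawn. C9 holds an amino group and two hydroxyl groups. C1 holds three hydroxyl groups, and O7 with its H7 is one of those three. That makes five hydroxyl groups and one amino group in all, on a neutral molecule with no formal charge anywhere. Note for later: the nitrogen is not a reacting atom here, and neither are the two other oxygens on C1 or the two on C9. They stay on the carbons that carry them in the reactant.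

H7 is bonded to O7 in the reactant and to C9 in the product. At the saddle point the reacting atoms C1, O7, H7 and C9 form a ring of four atoms. C1-C9 is the sole link between the two carbons, so one molecule gives two. New in `[O:7]=[C:1](O)O`, which is carbonic acid: the double bond between C1 and O7, with C1 now bearing that oxygen and two hydroxyl groups and no carbon neighbour. New in `N[CH:9](O)O`: the bond C9-H7, with C9 now bearing the former H7, the amino group and two hydroxyl groups.

Electronic energies in the gas phase, barriers from the minimum at the reactant end of the path; both levels on geometries from B3LYP-D3(BJ)/def2-SVP. The barrier of this step: 85.7 kcal/mol at M06-2X/def2-TZVP; 84.6 kcal/mol at ωB97M-V/def2-TZVP; the move, -1.1 kcal/mol. Over 194 steps of the class, computed alike, that change has a median of -0.3 kcal/mol; its middle eight tenths run from -1.2 kcal/mol to 0.0 kcal/mol: this step lies inside that span. The class's median move, -0.3 kcal/mol, is small: what counts on a next step of this class computed alike is the allowance: the barrier at M06-2X/def2-TZVP with the median added came within 0.9 kcal/mol of the barrier at ωB97M-V/def2-TZVP in eight of ten or more of these steps. On this step itself 85.7 kcal/mol with the median added gives 85.4 kcal/mol, 0.8 kcal/mol from the 84.6 kcal/mol at ωB97M-V/def2-TZVP: within that allowance; taken as it is, the barrier at M06-2X/def2-TZVP misses that at ωB97M-V/def2-TZVP by 1.1 kcal/mol; this step is itself among the 194 steps counted.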